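`FC(F)[C@@H:5]1[CH:4]=[N:3][CH2:9]1`

The reactant is a four-membered ring with one nitrogen atom and one double bond. Its three ring carbons differ. C5 carries a hydrogen and the difluoromethyl group. C4, next to it, carries one hydrogen and is double-bonded to N3. C9 is a methylene group between N3 and C5. The reaction as drawn is `FC(F)[C@@H:5]1[CH:4]=[N:3][CH2:9]1>>FC(F)/[CH:5]=[CH:4]\[N:3]=[CH2:9]`. As drawn, from left to right, this step is a four-electron ring opening of a 1-azetine. Read across the arrow, the C5-C9 bond breaks, C5-C4 rises to a double bond, N3-C9 rises to a double bond, and C4-N3 drops to a single bond. The difluoromethyl group therefore stands on one end of the bond that breaks.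

That much is fixed by the drawing. What it leaves open is a number, or several. How high is the barrier at this saddle point? From which starting point is it counted? How far does the figure move when the energy is taken at other levels on the same structures?

Unless something else is named, an energy here is an electronic energy at ωB97M-V/def2-TZVP on geometries from B3LYP-D3(BJ)/def2-SVP in the gas phase, and a barrier is counted from the reactant at its lowest located minimum. On that footing the step carries a barrier in electronic energy above the reactant at its lowest located minimum at ωB97M-V/def2-TZVP//B3LYP-D3(BJ)/def2-SVP in the gas phase that comes to 36.7 kcal/mol.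

From where else can the climb be counted? The minimum at the reactant end of the path is a starting point of its own. Counted from there, the calculation finds a barrier in electronic energy above the minimum at the reactant end of the path at ωB97M-V/def2-TZVP//B3LYP-D3(BJ)/def2-SVP in the gas phase that comes to 37.2 kcal/mol.

Next comes the level of theory, with the geometries left as they are. Keeping the structures of the saddle point and of the minima on both sides as B3LYP-D3(BJ)/def2-SVP gave them, the barrier in electronic energy above the reactant at its lowest located minimum in the gas phase is 34.7 kcal/mol at B3LYP-D3(BJ)/def2-SVP, 34.9 kcal/mol at B3LYP-D3(BJ)/6-31G(d), 38.1 kcal/mol at PBE0-D3(BJ)/def2-SVP, 37.9 kcal/mol at ωB97X-D/6-311+G(d,p) and 36.7 kcal/mol at ωB97M-V/def2-TZVP. Taken one at a time, three of these levels can be set against the level of the geometries. In the first case, set against B3LYP-D3(BJ)/def2-SVP, B3LYP-D3(BJ)/6-31G(d)//B3LYP-D3(BJ)/def2-SVP moves the barrier, counted from the reactant at its lowest located minimum, by 0.2 kcal/mol, which counts as about the same, both in electronic energy in the gas phase. In the second, set against B3LYP-D3(BJ)/def2-SVP, PBE0-D3(BJ)/def2-SVP//B3LYP-D3(BJ)/def2-SVP raises the barrier, counted from the reactant at its lowest located minimum, by 3.3 kcal/mol, both in electronic energy in the gas phase. In the third, set against B3LYP-D3(BJ)/def2-SVP, ωB97X-D/6-311+G(d,p)//B3LYP-D3(BJ)/def2-SVP raises the barrier, counted from the reactant at its lowest located minimum, by 3.2 kcal/mol, both in electronic energy in the gas phase.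

That leaves the product, an open chain with two double bonds. The step has a reaction energy in electronic energy between the minima at the two ends of the path at B3LYP-D3(BJ)/def2-SVP in the gas phase that comes to -5.9 kcal/mol. It also has a reaction energy in electronic energy between the minima at the two ends of the path at ωB97M-V/def2-TZVP//B3LYP-D3(BJ)/def2-SVP in the gas phase that comes to -1.6 kcal/mol.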